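Which bonds have to be made and broken in `CS[C:9]([O:8][CH2:1][C:4](Br)=[CH2:2])=[S:6]>>CS[C:9](=[O:8])[S:6][CH2:2][C:4](Br)=[CH2:1]`? S6-C2 has to form and O8-C1 has to break, and you can read both straight off the labels on the two sides of the arrow. The step drawn here, read from left to right, is a concerted [3,3] rearrangement of an O-allylic thiono compound to the S-allylic thiolo compound.

What does that mean at the atoms? Take the left side. C9 is the central carbon of the molecule: it carries a double bond to S6, a single bond to O8 and a single bond to the sulfur of a methylthio group. O8 is joined to C1, a methylene carbon. C1 is bonded to C4, and C4 is double-bonded to C2, a methylene end.

Now the right side. What has become of O8? It is a carbonyl oxygen on C9. S6 is single-bonded to C9 and also bonded to C2, which is now a methylene carbon joined to C4 by a single bond. C1 is now the methylene end, double-bonded to C4.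

What happens to the bonds in between? C9-O8 rises to a double bond, and S6-C9 drops to a single bond. Along the chain, C1-C4 rises to a double bond, and C4-C2 drops to a single bond. Which carbon does the sulfur end up on? It is C2, at the opposite end of the three-carbon chain from C1, the carbon that O8 leaves.

And what does this step bear at its reacting atoms? C4, the middle carbon of that chain, carries a bromine atom, and it keeps that atom on both sides of the arrow. C9 carries the methylthio group, and it keeps that group on both sides as well. C1 and C2 each carry two hydrogens on both sides.

Now trace the atoms round from S6 through C9, O8, C1 and C4 to C2. At the saddle point these six reacting atoms form a ring, and the shape of that ring is a boat.

At B3LYP-D3(BJ)/def2-SVP in the gas phase: electronic energies, counted from the minimum at the reactant end of the path; a bond's progress is the share made of its change in Wiberg bond order between the path's two ends. 26.7 kcal/mol up to the saddle point, -11.6 kcal/mol from end to end of the path. The saddle point in numbers: S6-C2 2.49 Å (bond order 0.36) and O8-C1 1.86 Å (bond order 0.45). There the two forming and breaking bonds have come 44% of their way on the mean; in its class, 205 steps computed alike, the median is 42% and eight of ten lie between 40% and 44%: this step lies at the upper edge of that span, within a point of its end. These steps split at their median reaction energy, -11.7 kcal/mol: the more downhill half has its saddle points at a median of 41%, the other half at 43%: 2 points apart, the more downhill half the less far along, but step by step the tie is weak (a correlation of +0.47 between reaction energy and progress; under +0.50): in this class the two halves do not part clearly; this step is of the less downhill half. Three classes, computed alike and ordered by their median reaction energies, each with that median and, behind it, the median of how far the bonds have come at its saddle points: a 1,3-dipolar cycloaddition of an azimine to an alkyne, 417 steps: -50.3 kcal/mol, 30%; this step's class, 205 steps: -11.7 kcal/mol, 42%; a 1,5-shift of a silyl group between the two oxygens of a silyl enol ether of a 1,3-dicarbonyl compound, 49 steps: +0.7 kcal/mol, 50%. Over the steps of this step's class the bond in S6-C2's place is the further along at the saddle point in 0 of every 100, the one in O8-C1's place in 77; in 23 the two are level or no call can be made; for this step no call can be made. In this step's class the bonds have come within 2 points of the class's median in eight of ten or more of the steps: so much to allow for on a next step of the class.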